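On seeing `C[C:6]([CH:1]=[CH2:8])=[CH2:9].C[C:2](C)=[CH:4]C(=O)C(F)(F)F>>C[C:6]1=[CH:1][CH2:8][C@H:4](C(=O)C(F)(F)F)[C:2](C)(C)[CH2:9]1`, the forecaster thought of C2 and its two methyl groups. The step drawn here, read from left to right, is a Diels-Alder reaction. Partner A is `[CH2:8]=[CH:1][C:6](=[CH2:9])C`, which bears C1, C6, C8 and C9, and partner B is `C[C:2](C)=[CH:4]C(=O)C(F)(F)F`, which bears C2 and C4. From the drawing, two bonds must form, C8-C4 and C9-C2, and they close a six-membered ring through C1 and C6. In the product C1-C6 rises to a double bond, while C8-C1, C6-C9 and C4-C2 each drop to a single bond. The methyl group stays on C6 and the trifluoroacetyl group stays on C4. In partner B, C2 already bears three carbons, and C4 bears the carbonyl carbon and a hydrogen.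

The forecaster reasoned that a bond to a carbon already attached to three others would be costly to form. It reasoned that the transition state should therefore be very asynchronous. C8-C4 was expected to be well advanced, while C9-C2 should trail far behind. The forecaster concluded that C8-C4 would be short at the saddle point and C9-C2 long. It argued that the quaternary center should raise the barrier. To the forecaster the trifluoromethyl ketone would offset part of that rise, since it should pull electron density from the alkene. With one bond far from formed and the other only partly made, the forecaster judged that the geometry would be neither clearly reactant-like nor product-like. The forecaster concluded that the position would be central.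

The optimised saddle point has C8-C4 measuring 2.53 Å at the transition state. The forecast of 2.05 Å for C8-C4 proved 0.48 Å too short. Across the forming ring stands C9-C2 measuring 2.04 Å. The forecast of 2.70 Å for C9-C2 proved 0.66 Å too long. Closing the ring leaves C8-C4 measuring 1.55 Å at the product end of the path and C9-C2 measuring 1.56 Å.

How far have the bonds come at the saddle point? The charges are IAO charges and the bond orders are of Wiberg's kind, in the IAO basis, at B3LYP-D3(BJ)/def2-SVP. The structure carries a bond order of 0.24 for C8-C4 at the transition state and a bond order of 0.48 for C9-C2. C8-C4 has made 24% of its change in bond order, and C9-C2 has made 50% of its change in bond order. On average the two forming bonds stand at 37% of their change in bond order. The blind forecast that the transition state would be central does not hold: this is an early transition state. Within the four carbons of partner A, the same structure holds a bond order of 1.33 for C1-C6 at the transition state, a bond order of 1.59 for C8-C1 and a bond order of 1.39 for C6-C9. Partner B contributes a bond order of 1.31 for C4-C2. Along the path the bonds change in one stage, and the structure has a synchronicity of 0.66 at the transition state.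

Charge passes between the two molecules at this point. Partner A has given up 0.17 e of charge at the transition state, and partner B has taken up 0.17 e of charge at the transition state.

What does it cost to reach this structure? Unless something else is named, an energy here is an electronic energy at ωB97M-V/def2-TZVP on geometries from B3LYP-D3(BJ)/def2-SVP in the gas phase and a barrier is counted from the separated molecules. Reaching it calls for 19.8 kcal/mol of electronic energy to distort partner A into its transition-state shape at B3LYP-D3(BJ)/def2-SVP in the gas phase. Partner B needs 18.4 kcal/mol of electronic energy to distort partner B into its transition-state shape at B3LYP-D3(BJ)/def2-SVP in the gas phase. Set against these is an electronic interaction energy of -24.7 kcal/mol between the two distorted partners at the transition state at B3LYP-D3(BJ)/def2-SVP in the gas phase. Over the whole step the calculation arrives at a -42.4 kcal/mol reaction energy at ωB97M-V/def2-TZVP//B3LYP-D3(BJ)/def2-SVP in the gas phase, in electronic energy, between the separate, relaxed molecules of the two sides.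

The medium comes next. Going from the gas phase to the SMD (solvation model based on density) continuum model of toluene at B3LYP-D3(BJ)/def2-SVP, in electronic energy, moves the barrier, counted from the separated molecules, by 0.9 kcal/mol: the two values count as about the same. Going from the gas phase to the SMD (solvation model based on density) continuum model of acetonitrile at B3LYP-D3(BJ)/def2-SVP, in electronic energy, moves the barrier, counted from the separated molecules, by 0.5 kcal/mol: the two values count as about the same.

Finally, the height of the barrier. Level after level on the same structures (the saddle point and the minima on both sides, from B3LYP-D3(BJ)/def2-SVP), the barrier in electronic energy above the separated molecules in the gas phase reads 13.4 kcal/mol at B3LYP-D3(BJ)/def2-SVP, 17.7 kcal/mol at B3LYP-D3(BJ)/def2-TZVP, 17.4 kcal/mol at M06-2X/6-311+G(d,p), 17.3 kcal/mol at ωB97X-D/def2-SVP and 20.4 kcal/mol at ωB97M-V/def2-TZVP. The blind forecast of 22.0 kcal/mol for the barrier in electronic energy above the separated molecules at ωB97M-V/def2-TZVP//B3LYP-D3(BJ)/def2-SVP in the gas phase proved 1.6 kcal/mol too high, which counts as a hit. The path computed for this step runs through the exo saddle point.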